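Bonds to make and break in this step, labels as in `[NH:4]=[CH2:2].O=[C:9](O)[NH2:8]>>O=[C:9](O)[NH:4][CH2:2][NH2:8]`: C2-N8 and N4-C9 form, C9-N8 breaks. Its class: steps of two public data sets, computed anew, in which bonds between the same elements form, break and change their order in the same pattern.

Note to self, the partners as drawn. The first molecule is methanimine, `[NH:4]=[CH2:2]`: C2 carries two hydrogens, N4 carries one, and a double bond joins the two atoms. Neither atom carries any other group. The second is carbamic acid, `O=[C:9](O)[NH2:8]`: C9 is a carbonyl carbon with a doubly bonded oxygen, a hydroxyl group and the amino nitrogen N8, which carries two hydrogens. Neither oxygen has a label; both stay on C9, and the hydroxyl hydrogen stays on its oxygen.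

Now the exchange itself. N8 gives up C9 and takes C2 as its new partner, and N4 takes the place on C9 that N8 held. C2-N4 drops to a single bond, and the two atoms stay joined. Every hydrogen remains on the atom that carried it in the reactants. Four atoms react: C2, N4, C9 and N8. At the saddle point they form a ring of four atoms.

Counting neighbours helps me keep this straight: C2 goes from three to four, N4 from two to three, C9 stays at three with one neighbour exchanged, and N8 stays at three with one neighbour exchanged. Both reactants end up in one molecule, and nothing is lost. The product, `O=[C:9](O)[NH:4][CH2:2][NH2:8]`, has C2 as a methylene carbon between N4 and N8, with N8 as an amino group on it, and N4 now bears the carbamic acid carbon C9.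

On geometries from B3LYP-D3(BJ)/def2-SVP throughout: electronic energies in the gas phase, with barriers from the separated molecules. -3.9 kcal/mol: by so much this step's barrier moves from B3LYP/def2-SVP, 50.1 kcal/mol, to B3LYP-D3(BJ)/def2-SVP, 46.2 kcal/mol. Of its class 106 steps are computed alike: for them that move has a median of -6.7 kcal/mol, and eight of ten lie between -8.1 kcal/mol and -5.1 kcal/mol: this step lies over the upper end of that span. What to allow for on a next step of this class computed alike: 1.6 kcal/mol around the barrier at B3LYP/def2-SVP with the class's median added, as in eight of ten or more of these steps. For this step the sum is 43.4 kcal/mol and the barrier at B3LYP-D3(BJ)/def2-SVP 46.2 kcal/mol: 2.8 kcal/mol apart, outside the allowance; taken as it is, the barrier at B3LYP/def2-SVP misses that at B3LYP-D3(BJ)/def2-SVP by 3.9 kcal/mol; this step is one of the 106 steps counted.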